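`O=c1o[cH:6][cH:1][cH:7][cH:2]1.C[C:9](C)=[CH2:5]>>C[C:9]1(C)[C@H:6]2OC(=O)[C@H:2]([CH:7]=[CH:1]2)[CH2:5]1`

`O=c1o[cH:6][cH:1][cH:7][cH:2]1.C[C:9](c1ccc(F)cc1)=[CH2:5]>>C[C@@:9]1(c2ccc(F)cc2)[C@H:6]2OC(=O)[C@H:2]([CH:7]=[CH:1]2)[CH2:5]1`

Taken from left to right as drawn, the one reaction is a Diels-Alder reaction of a 2-pyrone with an alkene and so is the other.

Single change first: one of the two methyl groups on C9 in the methyl member is a 4-fluorophenyl group in the 4-fluorophenyl member, attached through a ring carbon, with the fluorine on the ring carbon opposite that attachment point. The left-hand side of each member is two separate molecules: the pyrone and an alkene whose methylene end, C5, is double-bonded to C9. Going round the pyrone: carbonyl carbon, ring oxygen, C6, C1, C7, C2, and back to the carbonyl carbon. The right-hand side of each member is one molecule, a bridged bicyclic lactone. Its carbon ring runs C2, C5, C9, C6, C1, C7, and the ring oxygen and carbonyl carbon form the lactone bridge between C6 and C2. Bond changes, the same for both members: C2-C5 forms and C6-C9 forms. C1-C6 drops to a single bond, C2-C7 drops to a single bond, and C5-C9 drops to a single bond. C7-C1 rises to a double bond. Position of the changed group: directly on C9, an atom whose bonds change. On the left, C9 is an alkene carbon; on the right, it is a ring carbon bonded to C5 and C6.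

The four reaction energies are computed at B3LYP-D3(BJ)/def2-SVP for the gas phase; either member's reaction energy is a difference between the separate, relaxed molecules of the two sides: right-hand side less left-hand side; two reaction energies within 1.0 kcal/mol of each other are too close to call; otherwise the more negative one is named as the lower; structures are not part of the comparison: reactants and products are those of B3LYP-D3(BJ)/def2-SVP, and so are the harmonic frequencies; a molecule's zero-point-corrected energy takes in, beside the electronic energy, the energy that its harmonic vibrations keep at absolute zero.

The methyl member has a reaction energy of -24.1 kcal/mol in electronic energy, the 4-fluorophenyl member one of -20.6 kcal/mol, so that the methyl member lies 3.5 kcal/mol lower.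

In the zero-point-corrected energy the methyl member shows a reaction energy of -19.2 kcal/mol, the 4-fluorophenyl member one of -16.3 kcal/mol: a difference of 2.9 kcal/mol, and the methyl member lies lower.

The difference, the 4-fluorophenyl member's reaction energy less the methyl member's, is itself a reaction energy: that of a formal exchange, the 4-fluorophenyl member's reaction run forwards and the methyl member's run backwards.

The methyl member's reaction energy shifts by +4.9 kcal/mol between electronic energy and the zero-point-corrected energy; the 4-fluorophenyl member's shifts by +4.3 kcal/mol: the difference goes from +3.5 kcal/mol to +2.9 kcal/mol, a change of 0.6 kcal/mol.

For 178 pairs from 125 reactions of the class, by size, reaction energies shift by 4.7 kcal/mol in the median and differences change by 0.1 kcal/mol; eight in ten differences change by no more than 0.3 kcal/mol; ranking is possible in electronic energy for 124 pairs: in the zero-point-corrected energy the ranking comes out the same in 115, opposite in none, too close to call in 9; this pair is part of that count.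

For one more pair from the class, take the difference as it stands in electronic energy and use that value in the zero-point-corrected energy: eight pairs out of ten stay within 0.3 kcal/mol; in 115 of the 124 ranked pairs the lower member stays the same; the 0.1 kcal/mol of a difference compares with 4.7 kcal/mol for a reaction energy on its own: at least double; what is measured is the change of the kind of energy, not the error of the harmonic treatment.

For this pair the rule is off by 0.6 kcal/mol, a miss outside the 0.3 kcal/mol that covers eight pairs in ten; and the methyl member keeps the lower reaction energy from electronic energy to the zero-point-corrected energy.

How often such an estimate holds was counted on some computed cases of the class; for further cases it may hold less often.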